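`COC/[CH:4]=[S+:6]/[O-:2].C[C:1]#[C:9]c1ccoc1`

The bonds to be made are C4-C9 and O2-C1, in the reaction `COC/[CH:4]=[S+:6]/[O-:2].C[C:1]#[C:9]c1ccoc1>>COC[C@H:4]1[S:6][O:2][C:1](C)=[C:9]1c1ccoc1`. Of the bonds already drawn, none breaks: C4-S6 drops to a single bond, and C9-C1, triple on the left, is a double bond on the right. As drawn, from left to right, this step is a 1,3-dipolar cycloaddition of a sulfine (a thiocarbonyl oxide) to an alkyne.

The structures give the connections. C4 carries the methoxymethyl group and one hydrogen, S6 and O2 carry the formal positive and negative charges, and the alkyne ends in C1, which bears a methyl group, and C9, which bears the furan ring. C4 is thus joined to the carbon with the furan ring and O2 to the carbon with the methyl group, so the drawn product closes a ring of five members, C4, S6, O2, C1 and C9, with a stereocentre at C4 and no formal charges.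

At the saddle point of this step, the reacting atoms form a ring of five atoms. The saddle point and the minima on both sides were optimised at B3LYP-D3(BJ)/def2-SVP, and each other level below is a single point on those geometries. How high is the barrier, and how much energy separates the two sides of the equation? How far do those two numbers differ from one level to the next? The discussion concerns this one saddle point and these levels alone.

The level is B3LYP-D3(BJ)/def2-SVP in the gas phase and the energies are given in electronic energy, unless something else is named; a barrier is counted from the separated molecules. The optimisation level itself yields a barrier in electronic energy above the separated molecules at B3LYP-D3(BJ)/def2-SVP in the gas phase that comes to 11.0 kcal/mol. Beside it stands a reaction energy in electronic energy between the separate, relaxed molecules of the two sides at B3LYP-D3(BJ)/def2-SVP in the gas phase that comes to -65.1 kcal/mol.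

A first single point, with another functional and another basis set than the optimisation, returns a barrier in electronic energy above the separated molecules at M06-2X/6-31G(d)//B3LYP-D3(BJ)/def2-SVP in the gas phase that comes to 14.9 kcal/mol. Set against B3LYP-D3(BJ)/def2-SVP, M06-2X/6-31G(d)//B3LYP-D3(BJ)/def2-SVP raises the barrier, counted from the separated molecules, by 4.0 kcal/mol, both in electronic energy in the gas phase. For the two sides of the equation there is a reaction energy in electronic energy between the separate, relaxed molecules of the two sides at M06-2X/6-31G(d)//B3LYP-D3(BJ)/def2-SVP in the gas phase that comes to -68.6 kcal/mol.

The next single point pairs that functional with another basis set and yields a barrier in electronic energy above the separated molecules at M06-2X/def2-TZVP//B3LYP-D3(BJ)/def2-SVP in the gas phase that comes to 22.2 kcal/mol. Set against B3LYP-D3(BJ)/def2-SVP, M06-2X/def2-TZVP//B3LYP-D3(BJ)/def2-SVP raises the barrier, counted from the separated molecules, by 11.2 kcal/mol, both in electronic energy in the gas phase. Across the equation stands a reaction energy in electronic energy between the separate, relaxed molecules of the two sides at M06-2X/def2-TZVP//B3LYP-D3(BJ)/def2-SVP in the gas phase that comes to -51.6 kcal/mol.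

What does the remaining level give for the same structures? With that basis set and another functional, the computed answer is a barrier in electronic energy above the separated molecules at ωB97M-V/def2-TZVP//B3LYP-D3(BJ)/def2-SVP in the gas phase that comes to 21.2 kcal/mol. Set against B3LYP-D3(BJ)/def2-SVP, ωB97M-V/def2-TZVP//B3LYP-D3(BJ)/def2-SVP raises the barrier, counted from the separated molecules, by 10.2 kcal/mol, both in electronic energy in the gas phase. The two sides of the equation come out with a reaction energy in electronic energy between the separate, relaxed molecules of the two sides at ωB97M-V/def2-TZVP//B3LYP-D3(BJ)/def2-SVP in the gas phase that comes to -52.8 kcal/mol.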